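Which bonds change in `COC(=O)[C:9]1=[C:1](C=O)[C@@H:8]2O[C@H:7]1[CH:6]=[CH:3]2>>COC(=O)[c:9]1[c:1](C=O)[cH:8]o[cH:7]1.[CH:3]#[CH:6]`, what does each reacting atom bear, and what is the barrier of this step?

As drawn, from left to right, this step is a retro-Diels-Alder loss of an alkyne from a 7-oxanorbornadiene to a furan.

Two bonds have to break, C8-C3 and C7-C6, and no bond forms between atoms that are apart in the reactant. The remaining changes are changes of order between atoms already bonded: C8-C1 rises to a double bond, C9-C7 rises to a double bond, C6-C3 rises to a triple bond, and C1-C9 drops to a single bond.

The reactant `COC(=O)[C:9]1=[C:1](C=O)[C@H:8]2[CH:3]=[CH:6][C@@H:7]1O2` is a bicycle with C7 and C8 as its bridgeheads. Three bridges join them: the oxygen alone, the pair C9 and C1, and the pair C6 and C3. Each pair carries a double bond, C1-C9 in one and C6-C3 in the other. The six carbons C7, C9, C1, C8, C3 and C6 make a six-membered ring, and the oxygen spans it from C7 to C8, closing two five-membered rings. C9 bears the methyl ester group and C1 the formyl group, one group on each carbon of that double bond. C3 and C6 bear one hydrogen each, as do C7 and C8. C3 is bonded to C8 and C6 to C7, so the two breaking bonds are those that tie the unsubstituted pair to the bridgeheads. The ester and formyl groups stay intact, and both bridgeheads are stereocentres in the reactant.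

What is new in the furan `COC(=O)[c:9]1[cH:7]o[cH:8][c:1]1C=O` is the aromaticity of its five-membered ring of the oxygen, C7, C9, C1 and C8, which has no stereocentre; the ester group stays on C9, the formyl group on C1, and a hydrogen on each of C7 and C8. The pair C6 and C3 leaves as the alkyne `C#C`, each carbon with its one hydrogen. The step takes one molecule to two.

Both barriers count from the reactant at its lowest located minimum, at B3LYP-D3(BJ)/def2-SVP, with geometries and harmonic frequencies of that level, as an ideal gas at 298.15 K and 1 atm; in this class one molecule passes through the saddle point. A Gibbs free energy of activation adds to the electronic barrier the changes in zero-point energy, thermal enthalpy and, times minus the temperature, entropy. This reaction's barrier: 36.8 kcal/mol in electronic energy, 32.8 kcal/mol in free energy; the correction is -4.0 kcal/mol. One molecule keeps its translation and nearly all its rotation: the entropy term alone comes to -1.3 kcal/mol. In the 196 reactions counted for this class the median correction is -3.8 kcal/mol, four in five from -4.4 kcal/mol to -3.0 kcal/mol; here it lies inside that range. Taking 3.8 kcal/mol off the electronic barrier of each of these reactions gave the one in free energy to within 0.8 kcal/mol in at least four cases in five: the margin to keep. Here: 36.8 kcal/mol less 3.8 kcal/mol leaves 33.0 kcal/mol, against 32.8 kcal/mol computed: 0.2 kcal/mol apart, inside the margin.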